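`Cn1cc(-c2ccc(Cn3cc(C(=O)[NH:8][C@@H:6]4[C@@H:2]([OH:1])[CH2:7][O:3][CH2:4][CH2:5]4)c4ncccc43)cc2)cn1`

Both sides of this step carry the same bonds and the same configuration at C2 and C6, and we draw them once: `Cn1cc(-c2ccc(Cn3cc(C(=O)[NH:8][C@@H:6]4[C@@H:2]([OH:1])[CH2:7][O:3][CH2:4][CH2:5]4)c4ncccc43)cc2)cn1`. The step is a tetrahydropyran ring moving out of its chair. We read the drawing from its far end. A methylpyrazole sits on a benzene ring, and a methylene links that benzene ring to the nitrogen of a pyrrole ring fused to a pyridine. A carboxamide on the pyrrole ring then reaches through N8 to C6. The ring that moves runs C5-C4-O3-C7-C2-C6, and a bond from C6 back to C5 completes it. O3 is its ring oxygen, and C4, C5 and C7 are plain methylene carbons. All the substitution sits on the neighbouring carbons C2 and C6: C2 holds the hydroxyl, O1 with its hydrogen H1, and C6 holds the amide nitrogen. Energies and geometries were computed with OrbMol v2, a neural network potential.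

The drawing leaves several things open, and we put them on the board as questions. How do O1 and N8 sit on the ring in the chair? What shape does the ring reach at the end of the step? How far does it pucker at the top of the barrier? Does the hydroxyl stay put while the ring moves? What does the climb cost, and where does the end lie against the start?

We take the shape first. In the chair, O1 on C2 is equatorial and N8 on C6 is equatorial. The two minima are a chair and a twist-boat. The ring's puckering amplitude moves from 0.57 Å through 0.57 Å at the top of the barrier to 0.77 Å. The group joined through C2-O1 turns as well.

Now we put energies on this path. The zero is the starting form, in gas-phase electronic energy, except where stated. The ring needs a climb of 9.6 kcal/mol in electronic energy to the saddle point, and we also write beside it a barrier of 9.8 kcal/mol in free energy at 298 K, low modes after Grimme. One initial conformer lies behind the barrier. The end lies 5.1 kcal/mol above the start in electronic energy, and in free energy at 298 K the end lies at 5.1 kcal/mol against the start. The potential imitates ωB97M-V/def2-TZVPD. On the board we add 4.5 kcal/mol in electronic energy for the reverse step. Other ways out of this chair, and the other chair, were not computed.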